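Notes to self on the fluoromethyl diene plus glyoxylate case. The forecaster thought of a ring-closing cycloaddition as soon as it saw the two molecules. Reading the drawings: `[CH2:9]=[C:2](C)[C:3](=[CH2:5])F` has a four-carbon chain running C9, C2, C3, C5, with the methyl group on C2 and the fluorine on C3. The other molecule, `COC(=O)[CH:4]=[O:6]`, has an aldehyde carbon C4 doubly bonded to O6, and C4 also bears the ester group. In the product `COC(=O)[C@@H:4]1[CH2:9][C:2](C)=[C:3](F)[CH2:5][O:6]1` C9-C4 forms and C5-O6 forms, so a six-membered ring with one oxygen closes. C9-C2 drops to a single bond and C3-C5 drops to a single bond. C2-C3 rises to a double bond, and C4-O6 drops to a single bond.

Now the reasoning behind the guesses. The forecaster reasoned that the ester group should make C4 a strongly electrophilic centre. It reasoned that the methyl group on C2 should push electron density toward C9. The forecaster concluded that C9-C4 should already be a real partial bond at the saddle point. The forecaster judged O6 a poor bonding partner until C4 would have pyramidalised. It thought that the fluorine on C3 should leave C5 only moderately nucleophilic, so that C5-O6 was expected to be still long. On the energy side the forecaster argued that the glyoxylate should react readily with this diene. It also reasoned that the missing catalyst, the need for the diene to take up its cisoid form and the reluctant oxygen should keep the barrier at a middling height. The forecaster pictured one bond partly made and the other not yet made, and it expected a central transition state.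

Then the calculation. For naming, partner A is `[CH2:9]=[C:2](C)[C:3](=[CH2:5])F`, which bears C2, C3, C5 and C9, and partner B is `COC(=O)[CH:4]=[O:6]`, which bears C4 and O6. The reacting atoms form a ring of six atoms at the saddle point, endo and with the ester carbonyl group s-trans to the C4-O6 double bond, and the path runs in one stage. The optimised structure has a C9-C4 distance of 2.03 Å at the transition state. On that carbon-carbon contact, the forecast of 2.05 Å for C9-C4 came out 0.02 Å too long, which counts as a hit. The other new contact comes with a C5-O6 distance of 2.03 Å. The forecast of 2.35 Å for C5-O6 came out 0.32 Å too long. For reference, the finished ring has a C9-C4 distance of 1.53 Å at the product end of the path and a C5-O6 distance of 1.41 Å.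

Next question for my notes: how far along are the bonds? A convention to keep in mind: bond orders are Wiberg bond orders in the IAO basis and charges are IAO charges, at B3LYP-D3(BJ)/def2-SVP. The saddle point shows C9-C4 with a bond order of 0.47 at the transition state and C5-O6 with a bond order of 0.36. In terms of progress, C9-C4 has covered 47% of the way to its product bond order, and C5-O6 has covered 37% of the way to its product bond order. As an average, the two forming bonds have made 42% of their change in bond order on average, and the analysis also yields a synchronicity of 0.88 at the transition state. Where the saddle point sits on the path: the blind forecast that the transition state would be central holds: the transition state is central.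

Charge flow is worth a line too: partner A has given up 0.27 e of charge at the transition state. The frontier orbitals go along with this direction, because the gap from the HOMO of partner A to the LUMO of partner B at B3LYP-D3(BJ)/def2-SVP, 4.0 eV, is smaller than the gap from the HOMO of partner B to the LUMO of partner A at B3LYP-D3(BJ)/def2-SVP, 6.5 eV.

Finally the energies, with the convention up front: energies are given in electronic energy at ωB97X-D/def2-TZVP//B3LYP-D3(BJ)/def2-SVP in the gas phase, unless something else is named, and a barrier is counted from the separated molecules. The ring closure comes with a reaction energy of -30.5 kcal/mol in electronic energy between the separate, relaxed molecules of the two sides at ωB97X-D/def2-TZVP//B3LYP-D3(BJ)/def2-SVP in the gas phase. At the geometry level the split is worth keeping: the 26.6 kcal/mol of electronic energy to distort partner A, the 11.9 kcal/mol of electronic energy to distort partner B and the electronic interaction energy of -25.7 kcal/mol between them add up to the barrier of 12.8 kcal/mol in electronic energy above the separated molecules at B3LYP-D3(BJ)/def2-SVP in the gas phase. The climb I want to remember is a barrier in electronic energy above the separated molecules at ωB97X-D/def2-TZVP//B3LYP-D3(BJ)/def2-SVP in the gas phase that comes to 20.4 kcal/mol. Against that number, the blind forecast of 20.0 kcal/mol for the barrier in electronic energy above the separated molecules at ωB97X-D/def2-TZVP//B3LYP-D3(BJ)/def2-SVP in the gas phase came out 0.4 kcal/mol too low, which counts as a hit.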